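`[CH:7]#[N+:5][O-:8].C[C:3]1=[CH:9]CCC1=O>>C[C@@:3]12C(=O)CC[C@@H:9]1[O:8][N:5]=[CH:7]2`

`[CH:7]#[N+:5][O-:8].O=C1CC[CH:9]=[C:3]1Br>>O=C1CC[C@H:9]2[O:8][N:5]=[CH:7][C@@:3]12Br`

Taken from left to right as drawn, the one reaction is a 1,3-dipolar cycloaddition of a nitrile oxide to an alkene and so is the other.

The single change between the two structures is the group on C3: a methyl group in the methyl member, a bromine atom in the bromo member. The left-hand side of each reaction holds two molecules: the nitrile oxide, with the chain of atoms C7, N5 and O8, and a five-membered ring ketone whose ring double bond joins C3 to C9. C3 is the alkene carbon bonded to the carbonyl carbon. The right-hand side holds one molecule. It has two bonds that the left-hand side lacks: C7-C3 forms and O8-C9 forms. C3-C9 drops to a single bond, and C7-N5 drops from a triple to a double bond. The formal charges on N5 and O8 are gone. The atoms C3, C7, N5, O8 and C9 make up a new five-membered ring, which shares C3-C9 with the carbon ring of the ketone. On each side the changed group sits on C3 itself, an atom whose bonds change: on the left-hand side at one end of the double bond, on the right-hand side on a carbon that also bears C7, C9 and the carbonyl carbon.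

Structures are not part of the comparison: reactants and products are those optimised at B3LYP-D3(BJ)/def2-SVP for both levels; only the level changes; the reaction energies stay electronic and in the gas phase; lower means more negative or less positive, and a lower member is named only where the two differ by more than 1.0 kcal/mol; one definition serves both members: right-hand side less left-hand side, taken between the separate, relaxed molecules of the two sides. For the reaction energy at B3LYP-D3(BJ)/def2-SVP the calculation returns -37.2 kcal/mol for the methyl member and -38.3 kcal/mol for the bromo member: a difference of 1.1 kcal/mol, and the bromo member lies lower. At ωB97M-V/def2-TZVP the methyl member shows a reaction energy of -43.8 kcal/mol, the bromo member one of -44.0 kcal/mol; with a difference of 0.2 kcal/mol no lower member is named. Run the bromo member's reaction forwards and the methyl member's backwards, on paper: the energy of that exchange is the bromo member's reaction energy less the methyl member's. As the level changes, the methyl member's reaction energy shifts by -6.6 kcal/mol, the bromo member's by -5.7 kcal/mol: the difference goes from -1.1 kcal/mol to -0.2 kcal/mol, a change of 0.9 kcal/mol. For this class the count runs over 865 pairs, which draw on 961 reactions: the median sizes are 7.1 kcal/mol for the shift of a reaction energy and 0.5 kcal/mol for the change of a difference; in eight pairs out of ten the change stays at 1.1 kcal/mol or less; a lower member is named at B3LYP-D3(BJ)/def2-SVP in 624 pairs; at ωB97M-V/def2-TZVP that member stays lower in 542, gives way in none, and the call is too close in 82; this pair is part of that count. In the case of one more pair from this class, take the difference as it stands at B3LYP-D3(BJ)/def2-SVP and use that value at ωB97M-V/def2-TZVP: eight pairs out of ten stay within 1.1 kcal/mol; in 542 of the 624 ranked pairs the lower member stays the same; the 0.5 kcal/mol of a difference compares with 7.1 kcal/mol for a reaction energy on its own: at least double; the 1.1 kcal/mol reflects how the differences scatter, not how accurate either level is. In this pair the difference changes by 0.9 kcal/mol, within the rule's 1.1 kcal/mol; the bromo member lies lower at B3LYP-D3(BJ)/def2-SVP, while at ωB97M-V/def2-TZVP no lower member can be named.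

How often such an estimate holds was counted on some computed cases of the class; for further cases it may hold less often.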